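The ethyl member: `C[C:4](=[O:5])[CH:7]=[C:8]=[O:10].CC[C:3]#[CH:6]>>CC[c:3]1[o:5][c:4](C)[cH:7][c:8](=[O:10])[cH:6]1`. The trifluoromethyl member: `C[C:4](=[O:5])[CH:7]=[C:8]=[O:10].FC(F)(F)[C:3]#[CH:6]>>C[c:4]1[o:5][c:3](C(F)(F)F)[cH:6][c:8](=[O:10])[cH:7]1`. The two reactions shown share their class: either one, taken from left to right as drawn, is a [4+2] cycloaddition of an alpha-oxoketene with an alkyne to a 4H-pyran-4-one.

One change between the two: the group on C3 is ethyl in the ethyl member and trifluoromethyl in the trifluoromethyl member. Left-hand side, both members: two molecules, the alpha-oxoketene and a terminal alkyne, with C3 as the alkyne's substituted carbon and C6 as its end carbon, bearing hydrogen. Right-hand side, both members: one molecule, built on a six-membered ring with one ring oxygen and a carbonyl oxygen outside the ring. Two new bonds stand on the right that the left-hand side lacks: O5-C3 forms and C8-C6 forms. These close the ring, which runs O5, C3, C6, C8, C7, C4. No pair of bonded atoms comes apart; what is gone is multiple-bond character as drawn. C3-C6 is triple on the left and double on the right. O5-C4 drops to a single bond, the ketone oxygen now being the ring oxygen. C7-C8 drops to a single bond. C4-C7 rises to a double bond. Note for later: the changed group sits directly on C3, an atom whose bonds change, on both sides: on the alkyne carbon at the left, and at the right on the ring carbon bonded to O5 and C6.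

The reaction energies compared are electronic ones, for the gas phase; at neither level is a structure relaxed again: reactants and products stand as optimised at B3LYP-D3(BJ)/def2-SVP; either member's reaction energy is a difference between the separate, relaxed molecules of the two sides: right-hand side less left-hand side; which member has the lower, that is the more negative, reaction energy is said only for differences above 1.0 kcal/mol. At M06-2X/def2-TZVP, -58.6 kcal/mol is computed as the reaction energy of the ethyl member, -60.8 kcal/mol as that of the trifluoromethyl member; the two differ by 2.2 kcal/mol, with the trifluoromethyl member the lower. At ωB97M-V/def2-TZVP the reaction energy of the ethyl member is -58.8 kcal/mol and that of the trifluoromethyl member -60.3 kcal/mol: the trifluoromethyl member is lower in reaction energy by 1.5 kcal/mol. The trifluoromethyl member's reaction energy less the ethyl member's equals the energy of an exchange on paper, in which the trifluoromethyl member's reaction runs forwards and the ethyl member's backwards. The ethyl member's reaction energy shifts by -0.2 kcal/mol between M06-2X/def2-TZVP and ωB97M-V/def2-TZVP; the trifluoromethyl member's shifts by +0.5 kcal/mol; the difference reads -2.2 kcal/mol at M06-2X/def2-TZVP and -1.5 kcal/mol at ωB97M-V/def2-TZVP and so changes by 0.7 kcal/mol. The count for this class covers 333 pairs built from 229 reactions: signs aside, the median is 0.5 kcal/mol for a reaction energy's shift and 0.3 kcal/mol for a difference's change, and 0.6 kcal/mol bounds the change in eight pairs out of ten; a lower member can be named at M06-2X/def2-TZVP in 214 pairs: at ωB97M-V/def2-TZVP the same member is lower in 202, the other in none, and the call is too close in 12; this pair was itself counted. On a further pair from this class, the difference at M06-2X/def2-TZVP serves as the estimate at ωB97M-V/def2-TZVP, to within 0.6 kcal/mol eight times out of ten; of the 214 ranked pairs the ranking survives in 202; for a single reaction energy the median shift is 0.5 kcal/mol, above the difference's 0.3 kcal/mol yet under two times that; whether either level is right in itself, these counts do not say. The rule, applied to this pair, misses by 0.7 kcal/mol, outside the 0.6 kcal/mol allowed; the trifluoromethyl member stays the lower member, at M06-2X/def2-TZVP and at ωB97M-V/def2-TZVP.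

How often such an estimate holds was counted on some computed cases of the class; for further cases it may hold less often.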